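`c1(Cl)ccc([CH2:9][C@H:3]2[CH2:2][CH2:8][C@:7]([CH2:5][CH2:1]2)([OH:4])[CH2:6]c2cc(-c3cn[nH]c3)on2)cc1`

Every bond of this molecule and the configuration at C3 and C7 stay the same on both sides of the step: `c1(Cl)ccc([CH2:9][C@H:3]2[CH2:2][CH2:8][C@:7]([CH2:5][CH2:1]2)([OH:4])[CH2:6]c2cc(-c3cn[nH]c3)on2)cc1`. The atoms that move form the carbocycle C7-C8-C2-C3-C1-C5, a ring of six carbons in which C3 and C7 stand opposite each other. C3 carries a chlorobenzyl arm through C9, and C7 carries the hydroxyl O4 and the methylene C6, which leads to an isoxazole bearing a pyrazole. What happens here is a cyclohexane ring passing out of its chair. O4 on C7 is axial, C6 on C7 is equatorial and C9 on C3 is equatorial in the starting chair. The path starts from this chair, which need not be the lower one. Both geometries and energies were taken from OrbMol v2, a neural network potential.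

The forecaster read the ring as a comfortable chair, with the large groups pointing outward and only the small hydroxyl axial, and took unsubstituted cyclohexane as the baseline. C3 and C7 lay across the ring from each other, which suggested that a twist-boat could turn both substituents outward and avoid a severe clash, provided the twist kept C9 and C6 clear of the ring interior. The quaternary C7 seemed to add some torsional cost in the flattened transition region, where eclipsing around C7-C8 and C7-C5 involved substituents rather than hydrogens, and the forecaster judged that the path would flatten away from C7 to keep this cost small. Relief of the axial hydroxyl's mild crowding in the twist-boat was counted as a slight offset. A weak contact from the hydroxyl hydrogen to the isoxazole nitrogen depended only on the side chain on C7, and it was taken to survive in both forms and largely cancel. The aromatic arms lay far apart, so attraction between them was dismissed, and the forecaster settled on values near those of the parent ring.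

A chair lies at the start and a twist-boat at the end. Barriers count from the starting form, as gas-phase electronic energy. The path passes through a saddle point 11.5 kcal/mol above the start. The path was traced from one starting conformer. The step ends 5.4 kcal/mol above its start. The same profile holds a return barrier of 6.1 kcal/mol. The inverted chair lies beyond this step and was not calculated. In the chair the total pucker of the ring is 0.58 Å, at the transition state 0.59 Å, in the twist-boat 0.79 Å. The potential approximates ωB97M-V in def2-TZVPD. On the barrier the forecaster offered 10.6 kcal/mol, which is 0.9 kcal/mol too low. For the end minus the start the guess, 5.4 kcal/mol, equals what was computed.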